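We start with the reaction on the board: `C=[N:3][C:9](=O)[O:7][CH3:2]>>C=[N:3][CH3:2].O=[C:9]=[O:7]`. Among the atoms of the carbamate group, is it the ester oxygen, the one that bears the methyl group, that is most negative at the transition state of the three places?

As drawn, the molecule is a methyl carbamate whose nitrogen is doubly bonded to a methylene group, and the products are the imine with a methyl group on nitrogen and carbon dioxide. C2-N3 forms, C2-O7 breaks and C9-N3 breaks, and the reacting atoms form a ring of four atoms at the transition state. We keep in mind that at the product end of the path the product molecules lie side by side in one complex.

Atom by atom, the IAO charge, at B3LYP-D3(BJ)/def2-SVP, in e at the reactant end of the path, then at the transition state, then at the product end: C2 -0.18, -0.18, -0.27; O7 -0.32, -0.47, -0.35; C9 0.58, 0.57, 0.68; N3 -0.31, -0.20, -0.24.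

O7 is the single-bonded oxygen that sits between the carbonyl carbon and the methyl carbon, and of the three places it is at the transition state that O7 is most negative: by 0.15 e against the reactant end of the path, by 0.12 e against the product end. N3 is the imine nitrogen, attached to the carbonyl carbon on one side and to the methylene group on the other, and among the labelled atoms N3 has become more positive by 0.11 e on the way to the transition state, more than any other.

Again reactant end, transition state, product end of the path: the Wiberg orders (IAO basis, at B3LYP-D3(BJ)/def2-SVP) of the bonds that change: C2-N3 0.01, 0.43, 1.04; C2-O7 0.94, 0.40, 0.00; C9-N3 1.00, 0.85, 0.04; C9-O7 1.09, 1.36, 1.92.

C2-O7 is the bond from the methyl carbon to the ester oxygen, C9-N3 the bond from the carbonyl carbon to the imine nitrogen, and at the transition state C2-O7, which breaks, has gone through 57% of its change in bond order, the most among the bonds that form or break, and C9-N3, which breaks, through 16%, the least. The transition state has a single imaginary frequency of 603i cm-1; of the stretching of the three forming and breaking bonds in that mode C2-O7 makes up the largest share, 56%. Added up over the changing bonds that end at one atom, the Wiberg orders at the reactant end of the path, at the transition state and at the product end come to: O7 (C2-O7 and C9-O7): 2.03, 1.76, 1.92, lowest at the transition state; N3 (C2-N3 and C9-N3): 1.01, 1.28, 1.08, highest at the transition state. Where a labelled atom with two or more changing bonds is more negative at the transition state than at either end of the path, the sum of these bonds' orders is lowest at the transition state, by 0.10 or more against both ends, in 95 of every 100 such atoms in the steps computed for this set as this one was, neither lowest nor highest by that much in 5, and highest in 0; O7 belongs to the 95 with the lowest sum at the transition state.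

For this passage of the methyl group from oxygen to nitrogen the calculation gives a barrier of 61.2 kcal/mol in electronic energy above the minimum at the reactant end of the path at ωB97M-V/def2-TZVP//B3LYP-D3(BJ)/def2-SVP in the gas phase.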